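Notes to self on one swapped group in an imine cycloaddition. Start with what is drawn: `C/[CH:9]=[CH:1]/[CH:6]=[CH2:7].C/[N:4]=[CH:2]/c1cccnc1>>C[C@H:9]1[CH:1]=[CH:6][CH2:7][C@H:2](c2cccnc2)[N:4]1C`. The diene `[CH2:7]=[CH:6]/[CH:1]=[CH:9]/C` has a methyl group on C9 and a plain methylene end at C7. The imine `C/[N:4]=[CH:2]/c1cccnc1` has a methyl group on N4 and the 3-pyridyl group on C2. The second imine, `C/[N:4]=[CH:2]/C1OCCO1`, keeps all of this and puts a 1,3-dioxolan-2-yl group on C2. The variation therefore sits directly on a reacting atom, one that gains a bond. Drawn through to the product `C[C@H:9]1[CH:1]=[CH:6][CH2:7][C@H:2](c2cccnc2)[N:4]1C`, C7-C2 and C9-N4 form, C6-C1 rises to a double bond, and C7-C6, C1-C9 and C2-N4 each drop to a single bond. At the transition state the reacting atoms form a ring of six atoms, and the path taken in both members is the exo one.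

What could be guessed from these structures alone? The forecaster expected the barrier to depend on how well the group on C2 lowers the empty orbital of the carbon-nitrogen double bond and spreads the density building up on the imine fragment. The 3-pyridyl ring should do both through conjugation with the imine and through its ring nitrogen. The 1,3-dioxolan-2-yl group should withdraw only through its sigma framework and should offer no conjugation. The forecaster reasoned that conjugation would also stabilize the 3-pyridyl imine as a reactant. The forecaster concluded that the 3-pyridyl member would have the lower barrier, and that the stabilized reactant would trim the gap between the two.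

Unless something else is named, an energy here is an electronic energy at ωB97M-V/def2-TZVP on geometries from B3LYP-D3(BJ)/def2-SVP in the gas phase and a barrier is counted from the separated molecules. The blind forecast that the 3-pyridyl member would have the lower barrier does not hold: the barrier in electronic energy above the separated molecules at ωB97M-V/def2-TZVP//B3LYP-D3(BJ)/def2-SVP in the gas phase for the 3-pyridyl member, 21.9 kcal/mol, is higher than that for the 1,3-dioxolan-2-yl member, 19.7 kcal/mol. As to the size of the gap, the blind forecast of 2.0 kcal/mol for the gap by which the 3-pyridyl member would lie below the other, both barriers taken in electronic energy above the separated molecules at ωB97M-V/def2-TZVP//B3LYP-D3(BJ)/def2-SVP in the gas phase, came out 4.2 kcal/mol too large. Setting the two members side by side, the barrier in electronic energy above the separated molecules at ωB97M-V/def2-TZVP//B3LYP-D3(BJ)/def2-SVP in the gas phase of the 3-pyridyl member lies 2.2 kcal/mol above that of the 1,3-dioxolan-2-yl member.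

Now the transition states, one forming bond at a time. C2 holds the swapped group. The bond to ask about next is C7-C2. C7-C2 at the transition state of the 3-pyridyl member, 2.64 Å, is longer than that bond at the transition state of the 1,3-dioxolan-2-yl member, 2.22 Å. Then comes the bond at the other end of the imine, C9-N4. C9-N4 at the transition state of the 1,3-dioxolan-2-yl member, 2.09 Å, is longer than that bond at the transition state of the 3-pyridyl member, 1.83 Å.

For progress along each bond, a convention is needed: by bond order is meant the Wiberg bond order in the IAO basis, at B3LYP-D3(BJ)/def2-SVP. At the transition state of the 3-pyridyl member, C9-N4 is further along than C7-C2. At the transition state of the 1,3-dioxolan-2-yl member, C9-N4 and C7-C2 are about equally far along. On how evenly the two bonds change, the synchronicity at the transition state of the 1,3-dioxolan-2-yl member, 0.98, is larger than that at the transition state of the 3-pyridyl member, 0.55. The mean share of their change in bond order that the two forming bonds have made at the transition state of the 1,3-dioxolan-2-yl member, 38%, and that at the transition state of the 3-pyridyl member, 38%, are about the same, and the transition state is early in both members.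

At the product end of the step, the reaction energy in electronic energy between the separate, relaxed molecules of the two sides at ωB97M-V/def2-TZVP//B3LYP-D3(BJ)/def2-SVP in the gas phase for the 3-pyridyl member, -29.1 kcal/mol, is higher than that for the 1,3-dioxolan-2-yl member, -34.2 kcal/mol. For the functional behind the geometries, the barrier in electronic energy above the separated molecules at B3LYP-D3(BJ)/def2-SVP in the gas phase for the 3-pyridyl member, 15.6 kcal/mol, is higher than that for the 1,3-dioxolan-2-yl member, 12.0 kcal/mol.

Which forming distance at the transition state goes with the barrier in this pair?

In this pair the lower barrier in electronic energy above the separated molecules at ωB97M-V/def2-TZVP//B3LYP-D3(BJ)/def2-SVP in the gas phase goes with the longer C9-N4 distance at the transition state.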